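Look first at the groups on the reacting atoms in `C[C:5]#[N+:9][CH2-:1].CCC[C:8](C)=[CH2:3]>>CCC[C@@:8]1(C)[CH2:1][N:9]=[C:5](C)[CH2:3]1`: a methyl group sits on C5, two hydrogens on C1, a methyl group and a propyl group on C8, and two hydrogens on C3. As drawn, from left to right, this step is a 1,3-dipolar cycloaddition of a nitrile ylide to an alkene. What is each molecule? The ylide is a chain of three heavy atoms, with C1 at one end and C5 at the other. C1 carries the formal negative charge, and the nitrogen, N9, carries the formal positive charge and stands in a triple bond to C5. The alkene has a methylene end, C3, and a fully substituted end, C8. Which bonds change? Two new bonds form. C5-C3 forms between the methyl-bearing end of the ylide and the methylene end of the alkene. C1-C8 forms between the methylene end of the ylide and the substituted end of the alkene. C3-C8 drops to a single bond. What is new in the product? It has a five-membered ring with a carbon-nitrogen double bond in it, and C8 now bears four carbons. In this class two molecules meet at the saddle point; level, geometries and harmonic frequencies: B3LYP-D3(BJ)/def2-SVP, gas phase; both barriers count from the separated molecules. Vibrations keep half a quantum each even at absolute zero: the zero-point energy; its change on the way to the saddle point goes into the barrier. On this step a correction of +0.8 kcal/mol links the electronic barrier, 6.8 kcal/mol, to the barrier with zero-point energy, 7.6 kcal/mol. Among 250 steps of this class the correction runs from +0.9 kcal/mol to +1.6 kcal/mol in four cases of five, with +1.2 kcal/mol as its median; the step told here lies under that range. Adding 1.2 kcal/mol to the electronic barrier of each of these steps gave the one with zero-point energy to within 0.4 kcal/mol in at least four cases in five: the margin to keep. Applied here the rule yields 8.0 kcal/mol, the calculation 7.6 kcal/mol; that leaves 0.4 kcal/mol, which is inside the margin; the margin is the greater distance from the median to an end of the range, so a step past the end nearer the median may still fall inside it.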